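Bonds to make and break, by label, for `CC(=O)[N-:5]/[N+:7](C)=[N:1]/C.c1cncc([C:6]#[CH:4])c1>>CC(=O)[N:5]1[N:7](C)[N:1](C)[CH:4]=[C:6]1c1cccnc1`: N1-C4 and N5-C6 are the two new bonds, and no bond breaks. The step drawn here, read from left to right, is a 1,3-dipolar cycloaddition of an azimine to an alkyne.

The azimine `C/[N:1]=[N+:7](\C)[N-:5]C(C)=O` is an open chain of three nitrogens: N5, N7 and N1, in that order. N5, at one end, has the formal negative charge and carries an acetyl group through its carbonyl carbon. N7, the middle atom, has the formal positive charge and carries a methyl group. N1, at the other end, is doubly bonded to N7 and carries a methyl group of its own. The alkyne `[CH:4]#[C:6]c1cccnc1` has C4 as its terminal carbon, bearing a hydrogen, and C6 as its inner carbon, attached to a pyridine ring. One further carbon separates the ring carbon holding C6 from the ring nitrogen. The pairing is end to end: the methyl-bearing N1 meets the hydrogen-bearing C4, and the acetyl-bearing N5 meets the pyridine-bearing C6. At the saddle point the reacting atoms N1, N7, N5, C6 and C4 form a ring of five atoms. As drawn, N1-N7 drops to a single bond and C4-C6 drops to a double bond. New in the product is a five-membered ring of three linked nitrogens and two carbons, drawn with no formal charges: N5 bears the acetyl group, N7 and N1 a methyl group each, C4 its hydrogen and C6 the pyridine ring.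

Barriers from the separated molecules, in electronic energy, in the gas phase, on geometries optimised at B3LYP-D3(BJ)/def2-SVP. This step's barrier reads 5.9 kcal/mol at B3LYP-D3(BJ)/def2-SVP and 11.1 kcal/mol at B3LYP-D3(BJ)/def2-TZVP, a move by +5.2 kcal/mol. The 255 steps of its class computed alike show +5.2 kcal/mol in the median for that change, eight of ten between +3.7 kcal/mol and +6.3 kcal/mol: this step lies inside that span. What to allow for on a next step of this class computed alike: 1.5 kcal/mol around the barrier at B3LYP-D3(BJ)/def2-SVP with the class's median added, as in eight of ten or more of these steps. For this step the sum is 11.1 kcal/mol and the barrier at B3LYP-D3(BJ)/def2-TZVP 11.1 kcal/mol: 0.0 kcal/mol apart, within the allowance.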